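Look at what sits on the reacting atoms in `c1csc([C:6]#[N+:3][O-:2])c1.COC(=O)[CH:5]=[CH2:8]>>COC(=O)[C@H:5]1[C:6](c2cccs2)=[N:3][O:2][CH2:8]1`. C6, the carbon of the nitrile oxide unit, carries the thiophene ring, and O2 is the oxygen at the far end of that unit, with N3 between them. On the alkene partner, C5 bears the ester group and C8 is a plain methylene end.

The step drawn here, read from left to right, is a 1,3-dipolar cycloaddition of a nitrile oxide to an alkene.

Two bonds form: C6-C5 and O2-C8. C5-C8 drops to a single bond, and C6-N3, drawn triple on the left, is drawn double on the right. The product has a new five-membered ring made of C5, C6, N3, O2 and C8.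

The saddle point and the minima on both sides were optimised at B3LYP-D3(BJ)/def2-SVP in gas phase. At the saddle point the reacting atoms C5, C6, N3, O2 and C8 form a ring, and the ester group is s-trans. Every other level here is a single point on those same structures.

Anyone who picks a barrier out of a calculation wants to know two things. How high is it at the level of the geometry? And what figure does each other level give for this one saddle point?

What follows is electronic energy at B3LYP-D3(BJ)/def2-SVP in the gas phase, with each barrier counted from the separated molecules, wherever nothing else is named. The step starts with a 6.1 kcal/mol barrier above the separated molecules, in electronic energy at B3LYP-D3(BJ)/def2-SVP in the gas phase. A single point on the same structures returns a 14.0 kcal/mol barrier above the separated molecules, in electronic energy at B3LYP/6-31G(d)//B3LYP-D3(BJ)/def2-SVP in the gas phase. The next one comes out with a 4.6 kcal/mol barrier above the separated molecules, in electronic energy at B3LYP-D3(BJ)/6-31G(d)//B3LYP-D3(BJ)/def2-SVP in the gas phase. A third single point brings a 10.5 kcal/mol barrier above the separated molecules, in electronic energy at ωB97X-D/def2-SVP//B3LYP-D3(BJ)/def2-SVP in the gas phase. The fourth arrives at a 10.4 kcal/mol barrier above the separated molecules, in electronic energy at ωB97M-V/def2-TZVP//B3LYP-D3(BJ)/def2-SVP in the gas phase.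

Now the other end of the path, the product set against the two starting molecules. The level of the geometry puts the ring closure at a reaction energy of -41.6 kcal/mol between the separate, relaxed molecules of the two sides, in electronic energy at B3LYP-D3(BJ)/def2-SVP in the gas phase. The single points follow in the same sequence, opening with a reaction energy of -37.6 kcal/mol between the separate, relaxed molecules of the two sides, in electronic energy at B3LYP/6-31G(d)//B3LYP-D3(BJ)/def2-SVP in the gas phase. Next stands a reaction energy of -45.3 kcal/mol between the separate, relaxed molecules of the two sides, in electronic energy at B3LYP-D3(BJ)/6-31G(d)//B3LYP-D3(BJ)/def2-SVP in the gas phase. The third entry is a reaction energy of -48.0 kcal/mol between the separate, relaxed molecules of the two sides, in electronic energy at ωB97X-D/def2-SVP//B3LYP-D3(BJ)/def2-SVP in the gas phase. The fourth is a reaction energy of -48.0 kcal/mol between the separate, relaxed molecules of the two sides, in electronic energy at ωB97M-V/def2-TZVP//B3LYP-D3(BJ)/def2-SVP in the gas phase.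

Back to the barrier, with each single point held against the figure the step started with, level by level. To begin, set against B3LYP-D3(BJ)/def2-SVP, B3LYP/6-31G(d)//B3LYP-D3(BJ)/def2-SVP raises the barrier, counted from the separated molecules, by 7.9 kcal/mol; both barriers are in electronic energy in the gas phase. For the next level, set against B3LYP-D3(BJ)/def2-SVP, B3LYP-D3(BJ)/6-31G(d)//B3LYP-D3(BJ)/def2-SVP lowers the barrier, counted from the separated molecules, by 1.5 kcal/mol; both barriers are in electronic energy in the gas phase. For the third, set against B3LYP-D3(BJ)/def2-SVP, ωB97X-D/def2-SVP//B3LYP-D3(BJ)/def2-SVP raises the barrier, counted from the separated molecules, by 4.4 kcal/mol; both barriers are in electronic energy in the gas phase. And for the fourth, set against B3LYP-D3(BJ)/def2-SVP, ωB97M-V/def2-TZVP//B3LYP-D3(BJ)/def2-SVP raises the barrier, counted from the separated molecules, by 4.3 kcal/mol; both barriers are in electronic energy in the gas phase.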